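`CNC(=O)[C@@H:2]([CH3:3])[O:8][C:1](C)=[O:9]>>CNC(=O)[CH:2]=[CH2:3].C[C:1](=[O:8])[OH:9]`

`COC(=O)c1ccc([C@H:2]([CH3:3])[O:8][C:1](C)=[O:9])cc1>>COC(=O)c1ccc([CH:2]=[CH2:3])cc1.C[C:1](=[O:8])[OH:9]`

The two reactions drawn here belong to one class: read from left to right, each is an ester pyrolysis (syn elimination of an acid from a carboxylic or carbonic ester).

The one change between the two structures is the group on C2: a methylcarbamoyl group in the methylcarbamoyl member, a 4-(methoxycarbonyl)phenyl group in the 4-(methoxycarbonyl)phenyl member. The methylcarbamoyl member is an acetate ester of a secondary alcohol, with C2 bonded to the carbonyl carbon of an amide whose nitrogen carries one methyl group and one hydrogen. The 4-(methoxycarbonyl)phenyl member is an acetate ester of a secondary alcohol too, with C2 bonded to a benzene ring that has a methyl ester in the para position. In both, C2 also holds one hydrogen, the methyl carbon C3 and the ester oxygen O8, and O8 is joined to the acetyl carbon C1, whose carbonyl oxygen is O9. In both reactions H3 passes from C3 to O9: the H3-O9 bond forms, the H3-C3 bond breaks and the C2-O8 bond breaks. In the same step C3-C2 rises to a double bond, O8-C1 rises to a double bond and C1-O9 drops to a single bond. The reacting atoms form a ring of six atoms at the transition state. The changed group stands directly on a reacting atom: C2 loses its bond to O8. Both reactions give acetic acid. The alkene product is an acrylamide with one methyl group on nitrogen for the methylcarbamoyl member and a styrene with a methyl ester para to the vinyl group for the 4-(methoxycarbonyl)phenyl member.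

The zero of both barriers is the reactant at its lowest located minimum; the geometries come from B3LYP-D3(BJ)/def2-SVP for both kinds of energy, the harmonic frequencies from the same level; every barrier below is computed at B3LYP-D3(BJ)/def2-SVP in the gas phase; two barriers that lie 1.0 kcal/mol or less apart count as too close to call; for the free energies every molecule counts as an ideal gas at 1 atm and 298.15 K.

In electronic energy, the methylcarbamoyl member has a barrier of 48.2 kcal/mol and the 4-(methoxycarbonyl)phenyl member one of 43.9 kcal/mol; the 4-(methoxycarbonyl)phenyl member's is the lower by 4.3 kcal/mol.

For the methylcarbamoyl member the barrier in free energy is 41.9 kcal/mol, for the 4-(methoxycarbonyl)phenyl member it is 38.0 kcal/mol; between the two lies a gap of 3.9 kcal/mol, the 4-(methoxycarbonyl)phenyl member being the lower.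

The barriers move by -6.3 kcal/mol for the methylcarbamoyl member and by -5.9 kcal/mol for the 4-(methoxycarbonyl)phenyl member between electronic energy and free energy: the gap (the 4-(methoxycarbonyl)phenyl member's barrier less the methylcarbamoyl member's) goes from -4.3 kcal/mol to -3.9 kcal/mol and so moves by 0.4 kcal/mol.

Among 195 counted pairs that 216 reactions of the class form, by size, the median move is 4.7 kcal/mol for a barrier and 0.5 kcal/mol for a gap, and eight gaps of ten move by 1.1 kcal/mol or less; counted over the 136 pairs whose gap is called in electronic energy: the same order in free energy in 125, the other order in none, too close to call in 11; this pair is one of those counted.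

As for a further pair of this class, take the gap in electronic energy as the estimate of the gap in free energy, usually to within 1.1 kcal/mol; the barriers themselves move at least twice as far: 4.7 kcal/mol in the median against 0.5 kcal/mol; how true the harmonic treatment is lies outside these numbers.

This pair's own move of the gap, 0.4 kcal/mol, lies within the 1.1 kcal/mol that covers eight cases of ten; and the order stands: the lower barrier is the 4-(methoxycarbonyl)phenyl member's in electronic energy and in free energy.

How often such an estimate holds was counted on some computed cases of the class; for further cases it may hold less often.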